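I take the step as drawn: `O=C(/C=C/c1ccc(cc1)N(C)C)/[CH:5]=[CH:8]/c1ccc[nH]1.[CH:6]1=[CH:3][CH:2]=[CH:7]C1.c1(ccccc1)Nc1c(c(c1=O)=O)Nc1ccccc1>>c1(ccc(/C=C/C(=O)[C@@H:5]2[C@H:6]3C[C@@H:7]([C@H:8]2c2ccc[nH]2)[CH:2]=[CH:3]3)cc1)N(C)C.c1(ccccc1)Nc1c(c(=O)c1Nc1ccccc1)=O`. The forecaster thought of the cyclopentadiene as the four-carbon partner and of the C5-C8 double bond as the two-carbon partner. In kind, the step is a Diels-Alder reaction of an unsaturated carbonyl compound with a squaramide beside it. The forecaster was given the structures, the bonds that change, the method and what was asked, and no number.

I read the drawing myself now. C8-C7 and C5-C6 form. C5-C8 becomes single. C7-C2 and C3-C6 drop to single bonds, and C2-C3 turns into a double bond. That reading is fixed.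

Next comes the forecaster's reasoning on the squaramide. The forecaster reasoned that the diphenylsquaramide would clamp its two nitrogen-hydrogen groups onto the ketone oxygen. That clamp should drain electron density from the enone and lower its acceptor orbital. The forecaster expected attack at the electrophilic beta carbon C8 to come first. The forecaster argued that C5 would carry a smaller orbital coefficient beside the carbonyl. The forecaster expected C8-C7 to be clearly shorter than C5-C6 for that reason.

Then come the features that would work against reactivity. The forecaster reasoned that the pyrrole ring on C8 would feed electron density into the enone and make C8 less electrophilic. The forecaster expected the dimethylaminophenyl vinyl arm to push density towards the carbonyl and weaken the acceptor. The forecaster thought that C8 would give up some pyrrole conjugation on pyramidalising. The barrier should then be higher than for a simple vinyl ketone. The squaramide should give back only some of that. The forecaster guessed a barrier on these lines and a length for each of the two new bonds.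

I turn to the calculation. The structures and energies were produced by OrbMol v2 (a neural network potential). The potential mimics ωB97M-V/def2-TZVPD. A small network taught on related steps at the potential's target DFT level corrected both geometries and energies. Barriers are counted from the path's first minimum, in gas-phase electronic energy; at the reactant end the molecules form one complex.

I take the energies now. The balance of the step is a reaction energy that comes to -14.3 kcal/mol from one end of the path to the other, where the products lie together as one complex. The calculation finds an activation barrier of 20.4 kcal/mol, and the blind forecast of 17.0 kcal/mol for the barrier was 3.4 kcal/mol too low. The start is one located arrangement of the partners, in one conformer, which need not be the lowest.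

Now the saddle point itself. The bond orders are of Wiberg's kind, taken from GFN2-xTB. The two bonds that form stand at a C8-C7 bond order of 0.42 at the transition state and a C5-C6 bond order of 0.21. The alkene of the substrate shows a C5-C8 bond order of 1.35. In the ring of the cyclopentadiene I read a C7-C2 bond order of 1.40, a C2-C3 bond order of 1.40 and a C3-C6 bond order of 1.51.

I take the lengths one bond at a time. The product has C8-C7 measuring 1.57 Å at the path's end and C5-C6 measuring 1.58 Å at the path's end. The saddle point has C8-C7 measuring 2.01 Å at the transition state, and the forecast of 2.10 Å for C8-C7 ended up 0.09 Å too long. Beside it stands C5-C6 measuring 2.42 Å in the transition structure, and the guess of 2.60 Å for C5-C6 came out 0.18 Å too long. Not drawn is a hydrogen bond at all three points, from a hydrogen on nitrogen of the diphenylsquaramide to a carbonyl oxygen (two bonds from C5). The drawing leaves out a hydrogen bond from another hydrogen on nitrogen of the diphenylsquaramide to a carbonyl oxygen (two bonds from C5), present at all three points. The carbonyl group on the alkene lies under the diene (endo), and the other approach is not told here.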